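Let us write the step across the top of the board: `[C@@]12([C@H]([C@@](CCC2)(C)CO)C[CH2:2][C@:4]([O:3][C:7](=[O:6])C)([C@@H]1CO)C)C>>[OH:6][C:7](C)=[O:3].[C:4]1([C@@H]([C@]2(CCC[C@@]([C@@H]2C[CH:2]=1)(CO)C)C)CO)C`. The reaction is a loss of acetic acid from an acetate.

The forecaster pictured O6 reaching back to H2 on C2 and pulling it off as O3-C4 came apart. The forecaster reasoned that cleavage of O3-C4 should run well ahead of the proton transfer. It pictured a transition state like a tight ion pair, with a carbocation-like C4 and an acetate-like fragment beside it. The forecaster reasoned that a tertiary C4 beside a branched ring carbon should support the positive charge well. It expected that support to lower the barrier against that of a primary acetate. The forecaster thought the ring skeleton would add a little more help as C4 flattened. It expected some cost in ring geometry for reaching a C2 hydrogen cis to the acetate.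

For the geometry, the forecaster reasoned that such a polar saddle point should have O3-C4 greatly stretched. It expected H2 to be between its partners but nearer C2, since a carbocation-like centre should need only partial deprotonation.

How high is the climb for this step? Both energies and geometries stem from the neural network potential OrbMol v2. The potential approximates ωB97M-V/def2-TZVPD. Electronic energies were corrected by a small network taught on like steps at the potential's target DFT level. The zero is the reactant-side minimum, in gas-phase electronic energy. We write up a 40.5 kcal/mol barrier. The blind forecast of 39.0 kcal/mol for the barrier turned out 1.5 kcal/mol too low. Next to it on the board we note a 5.0 kcal/mol reaction energy from one end of the path to the other, where the products stay together as one complex. The barrier rests on one initial conformer.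

Now we turn to the saddle point itself, beginning with the bond to the acetate oxygen. We set O3-C4 measuring 1.47 Å at the reactant end beside an O3-C4 distance of 2.26 Å at the saddle point. The guess of 2.40 Å for O3-C4 came out 0.14 Å too long. GFN2-xTB yielded the Wiberg bond orders. The same bond carries a bond order of 0.17 for O3-C4 at the saddle point.

Let us look at the acetate unit. In the reactant O6 is the carbonyl oxygen and O3 the ester oxygen bonded to C4; in acetic acid the drawn double bond lies on O3 and the former H2 sits on O6. Between these two pictures the saddle point has a bond order of 1.45 for C7-O6 at the transition state and a bond order of 1.46 for C7-O3.

We move over to the ring. In the reactant C4 and C2 are joined by a single bond; in the ring product they share a double bond. Here the saddle point shows a bond order of 1.31 for C4-C2 at the saddle point.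

That leaves the hydrogen. On its oxygen side we read O6-H2 measuring 1.50 Å in the transition state and a bond order of 0.22 for O6-H2. The acid on the product side has O6-H2 measuring 0.98 Å in the path's last minimum. On its carbon side we write a bond order of 0.58 for C2-H2 at the transition state. The two lengths there are C2-H2 measuring 1.09 Å in the path's first minimum and C2-H2 measuring 1.21 Å at the saddle. The forecast of 1.27 Å for C2-H2 ended up 0.06 Å too long. The electronic energies contain no zero-point energy, while a hydrogen moves in this step. The drawing leaves out a hydrogen bond from a hydroxyl hydrogen to O3, present at all three points.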